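On seeing `C(n1cc(c2c1cccc2)C[N:9](CC#C)C)c1ccccc1.[CH2:7]([Br:3])C=C>>C#CC[N@@+:9](C)(Cc1cn(Cc2ccccc2)c2ccccc12)[CH2:7]C=C.[Br-:3]`, the forecaster thought that N9 would attack C7 from the side opposite Br3. The drawing shows a displacement of halide from an alkyl halide by a tertiary amine. C7 should flatten at the transition state, the forecaster reasoned. It argued that a neutral amine and a neutral alkyl halide would give an ion pair, and that this separated charge would receive little stabilization. It also judged that several features would bring the barrier down. The vinyl group next to C7 should conjugate with the reacting carbon, and bromide was thought to be a good leaving group. The large indole and benzyl framework might help to carry the charge. N9 was expected to be a reasonably strong nucleophile. The propargyl and indolylmethyl groups were expected to reduce its basicity slightly. Its three substituents should hinder the approach, but primary C7 should remain accessible. The forecaster argued that joining two molecules into one would add an entropy cost to the electronic barrier. For the geometry, it expected C7-Br3 to be strongly stretched at the transition state and N9-C7 to be formed to a large degree. The forecaster reasoned that the good leaving group and the activated allylic carbon would keep N9-C7 from being any shorter.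

What has to be known before any of this can be tested? The source of the numbers comes first. Energies and geometries are those of OrbMol v2, a neural network potential. Barriers start from the isolated molecules, in gas-phase free energy (298 K, 1 atm, low modes after Grimme), except where stated.

How high is the barrier, then? The computation finds a 32.8 kcal/mol barrier. The blind forecast of 25.0 kcal/mol for the barrier lies 7.8 kcal/mol under the calculated value. A single initial conformer stands behind the barrier.

What arrangement do the three reacting atoms take? The computed structure shows N9-C7-Br3 at 160° at the saddle point. How much of each bond is present there? One definition has to come in here: GFN2-xTB gave charges and Wiberg bond orders. The saddle point carries an N9-C7 bond order of 0.34 at the transition state, beside a C7-Br3 bond order of 0.44. Has charge moved between the two molecules? The substrate has given up charge at the transition state, and the allyl bromide has taken up charge at the transition state.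

That leaves the two lengths. What is the yardstick for the breaking bond? The allyl bromide supplies it, with a C7-Br3 separation of 1.97 Å at the reactant end. Against it stands C7-Br3 at 2.59 Å at the saddle point. The guess of 2.50 Å for C7-Br3 is 0.09 Å shorter than the calculated value.

And the yardstick for the new bond? The product supplies that one, with N9-C7 of length 1.53 Å at the path's product end. Beside this comes N9-C7 at 2.02 Å at the saddle. The forecast of 2.10 Å for N9-C7 is 0.08 Å longer than the calculated value. The potential imitates ωB97M-V in def2-TZVPD.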